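Student: When these two molecules meet, which rings can close, and how high is the barrier on each path?

Tutor: Let's begin with what all the paths share. Every one of them starts from the same pair, the diene `Cl[C:8]([CH:1]=[CH2:9])=[CH2:7]` and the aldehyde `Fc1ccc(C[CH:5]=[O:2])cc1`. The aldehyde brings its carbon-oxygen double bond, C5 to O2. The diene brings two open ends, C7 and C9. The chlorine stands on C8, which is joined to C7 and C1, and C1 is joined to C9.

What differs is which end meets which aldehyde atom. The para pairing is drawn as `Cl[C:8]([CH:1]=[CH2:9])=[CH2:7].Fc1ccc(C[CH:5]=[O:2])cc1>>Fc1ccc(C[C@@H:5]2[CH2:9][CH:1]=[C:8](Cl)[CH2:7][O:2]2)cc1`. On the para paths, C9-C5 forms and C7-O2 forms. The meta pairing is drawn as `Cl[C:8]([CH:1]=[CH2:9])=[CH2:7].Fc1ccc(C[CH:5]=[O:2])cc1>>Fc1ccc(C[C@@H:5]2[CH2:7][C:8](Cl)=[CH:1][CH2:9][O:2]2)cc1`. On the meta paths, C7-C5 forms and C9-O2 forms.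

Each pairing closes a ring of six atoms. The para product is `Fc1ccc(C[C@@H:5]2[CH2:9][CH:1]=[C:8](Cl)[CH2:7][O:2]2)cc1`, where C7 lies between C8 and O2. The meta product is `Fc1ccc(C[C@@H:5]2[CH2:7][C:8](Cl)=[CH:1][CH2:9][O:2]2)cc1`, where C7 lies between C8 and C5. In both rings C5-O2, C7-C8 and C1-C9 drop to single bonds and C1-C8 rises to a double bond.

Each pairing also goes by two names, endo and exo, with one product for both. The four paths are therefore exo para, endo para, endo meta and exo meta. Two questions are open. Which pairing of atoms has the lower barrier? Within a pairing, do endo and exo differ?

Let's walk each path to its transition state, where the reacting atoms form a ring of six atoms. The exo para path has C9-C5 at 2.06 Å and C7-O2 at 2.02 Å at the transition state of the exo para path. The endo para path shows C9-C5 at 2.05 Å and C7-O2 at 2.03 Å at the transition state of the endo para path. Turning to the meta pairing, the endo path shows C7-C5 at 2.07 Å and C9-O2 at 2.01 Å at the transition state of the endo meta path, and the exo path has C7-C5 at 2.03 Å and C9-O2 at 2.07 Å at the transition state of the exo meta path.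

How far along are these structures? Before answering, a word on terms: the bond orders are of Wiberg's kind, in the IAO basis and the charges are IAO charges, at B3LYP-D3(BJ)/def2-SVP. The transition state is central in all four paths.

Now for the heights. What follows is electronic energy at ωB97M-V/def2-TZVP on geometries from B3LYP-D3(BJ)/def2-SVP in the gas phase, with each barrier counted from the separated molecules, wherever nothing else is named. In rising order of the barrier in electronic energy above the separated molecules at ωB97M-V/def2-TZVP//B3LYP-D3(BJ)/def2-SVP in the gas phase: the endo meta path, 23.3 kcal/mol, and the exo meta path, 23.5 kcal/mol, about the same; the endo para path, 25.5 kcal/mol, and the exo para path, 26.3 kcal/mol, about the same.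

Let's take the meta pairing next: the barrier in electronic energy above the separated molecules at ωB97M-V/def2-TZVP//B3LYP-D3(BJ)/def2-SVP in the gas phase of the exo meta path and that of the endo meta path lie 0.2 kcal/mol apart, which counts as about the same. The endo meta path and the exo meta path lie too close to name a winner.

Now set the two endo paths side by side: the barrier in electronic energy above the separated molecules at ωB97M-V/def2-TZVP//B3LYP-D3(BJ)/def2-SVP in the gas phase of the endo meta path lies 2.2 kcal/mol below that of the endo para path. Comparing the exo para path with the endo meta path, the barrier in electronic energy above the separated molecules at ωB97M-V/def2-TZVP//B3LYP-D3(BJ)/def2-SVP in the gas phase of the exo para path lies 3.0 kcal/mol above that of the endo meta path. The series as a whole covers a range of 3.0 kcal/mol between the lowest and the highest value of the barrier in electronic energy above the separated molecules at ωB97M-V/def2-TZVP//B3LYP-D3(BJ)/def2-SVP in the gas phase in the series.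

And what about the products at the end of each path? In rising order of the reaction energy in electronic energy between the separate, relaxed molecules of the two sides at ωB97M-V/def2-TZVP//B3LYP-D3(BJ)/def2-SVP in the gas phase: the endo meta path, -29.8 kcal/mol, and the exo meta path, -29.6 kcal/mol, and the endo para path, -29.2 kcal/mol, and the exo para path, -29.1 kcal/mol, about the same.

You can also look at the charge on the diene carbon that meets C5. The endo para path has -0.29 e on C9 at the transition state of the endo para path, and the endo meta path has -0.31 e on C7 at the transition state of the endo meta path. The exo pair shows -0.29 e on C9 at the transition state of the exo para path and -0.31 e on C7 at the transition state of the exo meta path.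

A second set of barriers is worth reading beside the ones above. The exo para path has a barrier of 20.1 kcal/mol in electronic energy above the separated molecules at B3LYP-D3(BJ)/def2-SVP in the gas phase on the exo para path. The endo para path has a barrier of 18.1 kcal/mol in electronic energy above the separated molecules at B3LYP-D3(BJ)/def2-SVP in the gas phase on the endo para path. The endo meta path has a barrier of 16.8 kcal/mol in electronic energy above the separated molecules at B3LYP-D3(BJ)/def2-SVP in the gas phase on the endo meta path. The exo meta path has a barrier of 17.4 kcal/mol in electronic energy above the separated molecules at B3LYP-D3(BJ)/def2-SVP in the gas phase on the exo meta path.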